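`O=[C:8]=[CH:3]Cl.CC(C)OC[CH:6]=[O:1]>>CC(C)OC[C@@H:6]1[C@@H:3](Cl)[C:8](=O)[O:1]1`

`O=[C:8]=[CH:3]F.CC(C)OC[CH:6]=[O:1]>>CC(C)OC[C@@H:6]1[C@@H:3](F)[C:8](=O)[O:1]1`

One class holds both reactions shown: taken from left to right as drawn, either one is a [2+2] cycloaddition of a ketene with a carbonyl compound to a beta-lactone.

Both reactions have the same aldehyde on the left-hand side, and the same bonds change in both. In this aldehyde, the carbonyl carbon C6 is double-bonded to O1 and carries a methylene group that bears an isopropoxy group. Beside the aldehyde stands a ketene, whose central carbon C8 is double-bonded to its own oxygen and to C3; C3 carries one hydrogen and a halogen. The right-hand side of each reaction is a single molecule with a four-membered ring of O1, C6, C3 and C8, and C8 is now the carbonyl carbon of the lactone. Two bonds are new on the right-hand side: C3-C6 forms, and C8-O1 forms. C3-C8 drops to a single bond, and C6-O1 drops to a single bond. The one changed group is the halogen: chlorine in the chloro member, fluorine in the fluoro member. On the left-hand side it stands on the ketene carbon C3, an atom whose bonds change; on the right-hand side it stands on that same atom, now the ring carbon bonded to both C6 and C8.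

In the solvent model no structure is relaxed again: reactants and products stand as optimised in the gas phase; reaction energies are ranked with their signs, the more negative being the lower, and not ranked at 1.0 kcal/mol or less apart; either member's reaction energy is a difference between the separate, relaxed molecules of the two sides: right-hand side less left-hand side; the reaction energies compared are electronic ones, from the single level B3LYP-D3(BJ)/def2-SVP.

In the gas phase the chloro member shows a reaction energy of -40.6 kcal/mol, the fluoro member one of -47.5 kcal/mol: the fluoro member is lower in reaction energy by 6.9 kcal/mol.

The reaction energies in a conductor-like polarizable continuum model of toluene are -40.5 kcal/mol (the chloro member) and -47.1 kcal/mol (the fluoro member), so that the fluoro member lies 6.6 kcal/mol lower.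

The difference, the fluoro member's reaction energy less the chloro member's, is what a formal exchange would cost or give: the fluoro member's reaction forwards together with the chloro member's backwards.

Between the gas phase and the conductor-like model of toluene the shifts in reaction energy are +0.1 kcal/mol for the chloro member, +0.4 kcal/mol for the fluoro member; with its sign, the difference is -6.9 kcal/mol before and -6.6 kcal/mol after the change, 0.3 kcal/mol apart.

For this class the count runs over 461 pairs, which draw on 357 reactions: the median sizes are 0.2 kcal/mol for the shift of a reaction energy and 0.2 kcal/mol for the change of a difference; in eight pairs out of ten the change stays at 0.4 kcal/mol or less; ranking is possible in the gas phase for 393 pairs: in the conductor-like model of toluene the ranking comes out the same in 387, opposite in none, too close to call in 6; that count includes this pair.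

Looking ahead to the next pair of this class, the difference in the gas phase serves as the estimate in the conductor-like model of toluene, to within 0.4 kcal/mol eight times out of ten; of the 393 ranked pairs the ranking survives in 387; in this class one reaction energy alone shifts no more than a difference changes: 0.2 kcal/mol against 0.2 kcal/mol in the median; whether the continuum model is right in itself, these counts do not say.

Carried over unchanged, this pair's difference would be off by 0.3 kcal/mol, within the 0.4 kcal/mol allowed; in the gas phase as in the conductor-like model of toluene, the lower reaction energy belongs to the fluoro member.

How often such an estimate holds was counted on some computed cases of the class; for further cases it may hold less often.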